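What becomes of the barrier when a ketene meets an aldehyde and the methoxy group on the ketene is swapped for an isopropyl group?

The two ketenes are `COC(C)=C=O` and `CC(=C=O)C(C)C`, and the partner in both reactions is `COCC=O`. In the labelled reaction `CO[C:4](C)=[C:7]=O.COC[CH:2]=[O:8]>>COC[C@@H:2]1[C@@:4](C)(OC)[C:7](=O)[O:8]1`, C4 is the ketene carbon that bears a methyl group and the group that varies, C7 is the carbonyl carbon beside it, and C2 and O8 are the carbon and oxygen of the aldehyde. Two bonds form in the same step, C4-C2 and C7-O8. The product of either reaction is a four-membered lactone. The varied group sits directly on C4, an atom that gains a bond. How high is each barrier? How far have the new bonds come at each transition state, how evenly, and where does the charge sit?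

Take the barrier. Barriers are counted from the separated molecules; unless something else is named they are given in electronic energy, in the gas phase, at ωB97M-V/def2-TZVP//B3LYP-D3(BJ)/def2-SVP. For this swap of one group, the calculation finds that going from the methoxy member to the isopropyl member raises the barrier in electronic energy above the separated molecules at ωB97M-V/def2-TZVP//B3LYP-D3(BJ)/def2-SVP in the gas phase by 9.7 kcal/mol, from 14.5 kcal/mol to 24.2 kcal/mol.

How far along is each transition state? The bond orders are of Wiberg's kind, in the IAO basis and the charges are IAO charges, at B3LYP-D3(BJ)/def2-SVP. Looking at the saddle point of each member, the transition state is early in both members. For C4-C2 and C7-O8 taken as a pair, the mean share of their change in bond order that the two forming bonds have made at the transition state of the isopropyl member, 35%, is larger than that at the transition state of the methoxy member, 27%.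

How evenly do these two bonds change? Synchronicity is the measure to read here, and the synchronicity at the transition state of the methoxy member, 0.80, is smaller than that at the transition state of the isopropyl member, 0.89.

Where does the step end? Both reactions end in the lactone ring, and the computed outcome is that the reaction energy in electronic energy between the separate, relaxed molecules of the two sides at ωB97M-V/def2-TZVP//B3LYP-D3(BJ)/def2-SVP in the gas phase for the methoxy member, -44.9 kcal/mol, is lower than that for the isopropyl member, -37.4 kcal/mol.

What charge do the reacting atoms carry at the transition state? On the aldehyde side, the two members are about the same in the charge on C2 and the charge on O8, all at the transition state. C4 carries the varied group directly, and there the charge on C4 at the transition state of the methoxy member, 0.04 e, is more positive than that at the transition state of the isopropyl member, -0.14 e. At C7, the carbon next to it, the charge on C7 at the transition state of the methoxy member, 0.38 e, is more negative than that at the transition state of the isopropyl member, 0.44 e.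

Does the barrier go along with the charge on C7 in this pair?

In this pair the lower barrier in electronic energy above the separated molecules at ωB97M-V/def2-TZVP//B3LYP-D3(BJ)/def2-SVP in the gas phase goes with the less positive charge on C7 at the transition state.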